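I begin where the forecaster began, with the bare structures: `O=[C:9]1[CH2:7][CH:5]=[C:3](C(F)(F)F)[C@H:4](c2ccccc2)[O:1]1>>O=[C:9]=[O:1].FC(F)(F)/[C:3]([CH:5]=[CH2:7])=[CH:4]/c1ccccc1`. The step drawn here, read from left to right, is a retro-hetero-Diels-Alder loss of carbon dioxide from a 3,6-dihydro-2-pyranone to a diene. The forecaster thought at once of the small, very stable molecule that would leave, with no intermediate needed.

I fix the drawing before anything else. The ring has six atoms: O1, C9, C7, C5, C3 and C4. C9 is the carbonyl carbon, and O1 joins it to C4. C7 is a methylene group between C9 and C5. C3 bears the trifluoromethyl group. C4 bears the phenyl group and one hydrogen. Two bonds break, C4-O1 and C7-C9. With both gone, C9 leaves with its two oxygens, and O1-C9 rises to a double bond. The four carbons C7, C5, C3 and C4 stay behind as a chain. C7-C5 rises to a double bond. C3-C4 rises to a double bond. C5-C3 drops to a single bond. The chain is a diene with a methylene end at one side and the phenyl group at the other. That much is settled by the drawing.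

Now the forecaster's line of thought. The forecaster reasoned that the phenyl group would spread the positive character building at C4 as C4-O1 stretched. It reasoned that the leaving oxygen would take up negative character in a carboxylate-like fragment. It mistakenly thought the trifluoromethyl group on C3 would favour the same charge separation, but that group withdraws electrons and destabilizes positive character at C4. The forecaster judged C7-C9 a plain carbon-carbon bond with no stabilizing substituent. At the transition state, C4-O1 should therefore be the more stretched bond and C7-C9 the shorter one. The forecaster expected linear carbon dioxide to pay off only late in the path. Benzylic assistance and the conjugation of the diene should ease the barrier somewhat. The forecaster concluded that the transition state would sit midway along the path, with both bonds stretched and neither broken.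

I turn to the calculation and go one question at a time. I take the carbon-carbon bond. The optimised reactant has C7-C9 at 1.53 Å at the reactant end of the path. The transition state carries C7-C9 at 1.82 Å at the transition state. The forecast of 2.10 Å for C7-C9 came out 0.28 Å too long.

I move to the carbon-oxygen bond. The computed ring starts with C4-O1 at 1.44 Å at the reactant end of the path. The optimised transition state has C4-O1 at 2.23 Å at the transition state. The forecast of 2.30 Å for C4-O1 came out 0.07 Å too long, which counts as a hit.

Distance is one measure. I want a second one. By bond order is meant the Wiberg bond order in the IAO basis, by charge the IAO charge, at B3LYP-D3(BJ)/def2-SVP. The two breaking bonds show C7-C9 with a bond order of 0.56 at the transition state and C4-O1 with a bond order of 0.23. The carbon chain carries C7-C5 with a bond order of 1.32, C3-C4 with a bond order of 1.35 and C5-C3 with a bond order of 1.42. The departing fragment has O1-C9 with a bond order of 1.54. Next I ask how far each breaking bond has come. C7-C9 has made 41% of its change in bond order, and C4-O1 has made 74% of its change in bond order. On average the two breaking bonds stand at 58% of their change in bond order. The blind forecast that the transition state would be central holds: this is a central transition state. Along the path the bonds change in one stage. The structure at the top of the path carries a synchronicity of 0.71 at the transition state.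

The energy remains, and I leave it for the end. The level is ωB97M-V/def2-TZVP//B3LYP-D3(BJ)/def2-SVP in the gas phase and the energies are given in electronic energy, unless something else is named; a barrier is counted from the minimum at the reactant end of the path. The balance of the whole step is a 0.5 kcal/mol reaction energy in electronic energy between the minima at the two ends of the path at ωB97M-V/def2-TZVP//B3LYP-D3(BJ)/def2-SVP in the gas phase. For the climb itself the calculation gives a barrier in electronic energy above the minimum at the reactant end of the path at ωB97M-V/def2-TZVP//B3LYP-D3(BJ)/def2-SVP in the gas phase that comes to 46.3 kcal/mol. The blind forecast of 39.0 kcal/mol for the barrier in electronic energy above the minimum at the reactant end of the path at ωB97M-V/def2-TZVP//B3LYP-D3(BJ)/def2-SVP in the gas phase came out 7.3 kcal/mol too low.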